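I begin at the reactant end of the path. Here is the step as drawn: `C[N+:6]([B-:4](F)(F)[CH2:7][C:3](c1ccc(F)cc1)=[CH2:9])=[CH2:2]>>C[N:6]([B:4](F)F)[CH2:2][CH2:9][C:3](c1ccc(F)cc1)=[CH2:7]`. As drawn, from left to right, this step is a transfer of the allyl group from boron to the imine carbon within the adduct of an allylborane with an imine, over a ring of six, giving an aminoborane.

I read the left side atom by atom. B4 carries two fluorines, C7 and N6, four bonds in all. N6 carries a methyl group and B4, and it has a double bond to C2. C2 is a terminal methylene. C7 is a methylene joined to C3. C3 bears the fluorophenyl ring and has a double bond to C9, which is a terminal methylene too.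

Now the right side. C9 is bonded to C2. C7 stands apart from B4, and B4 has three bonds. So C9-C2 forms and C7-B4 breaks. C3-C7 rises to a double bond. C9-C3 drops to a single bond. N6-C2 drops to a single bond. The fluorophenyl ring and the methyl group stay as they are. I walk the atoms: C2, N6, B4, C7, C3, C9, and back to C2 across the new bond. That makes a ring of six.

I settle my terms now. Unless something else is named, barriers are counted from the minimum at the reactant end of the path and given in electronic energy, in the gas phase, at B3LYP-D3(BJ)/def2-SVP. Charges are IAO charges and bond orders are Wiberg bond orders in the IAO basis.

The two bonds to watch are C9-C2 and C7-B4. I pick a point and read both. At 24% of the stretch of the path in which the bonds change, the electronic energy at B3LYP-D3(BJ)/def2-SVP in the gas phase is 7.1 kcal/mol above the minimum at the reactant end of the path, with C9-C2 at 2.44 Å (bond order 0.16), C7-B4 at 1.70 Å (0.77). The path has a single stage.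

Where does the transition state lie? The transition state lies at 45% of the stretch of the path in which the bonds change. How far have the bond changes come there? Judged by how far the bond changes have come, the transition state is early. At the saddle point the reacting atoms form a ring of six, and I note its shape: a boat. What do C9-C2 and C7-B4 look like at that point? At 45% of the stretch of the path in which the bonds change, the electronic energy at B3LYP-D3(BJ)/def2-SVP in the gas phase is 10.6 kcal/mol above the minimum at the reactant end of the path, with C9-C2 at 2.09 Å (bond order 0.47), C7-B4 at 1.84 Å (0.59).

How high is the saddle point? The calculation gives a barrier that comes to 10.6 kcal/mol above the minimum at the reactant end of the path, in electronic energy at B3LYP-D3(BJ)/def2-SVP in the gas phase. Beside it stands a barrier that comes to 15.0 kcal/mol above the minimum at the reactant end of the path, in electronic energy at ωB97M-V/def2-TZVP//B3LYP-D3(BJ)/def2-SVP in the gas phase.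

I go on along the path and read C9-C2 and C7-B4 once more. At 96% of the stretch of the path in which the bonds change, the electronic energy at B3LYP-D3(BJ)/def2-SVP in the gas phase is 13.8 kcal/mol below the minimum at the reactant end of the path, with C9-C2 at 1.59 Å (bond order 0.95), C7-B4 at 2.52 Å (0.07). The point at 96% of that stretch is not the path's end: its energy stands 11.7 kcal/mol above the minimum at the product end of the path. The step comes out with a reaction energy that comes to -25.5 kcal/mol between the minima at the two ends of the path, in electronic energy at B3LYP-D3(BJ)/def2-SVP in the gas phase.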